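How much does the barrier of `Br[C:5]#[N+:4][O-:1].c1cc([C:2]2=[CH:3]CCC2)ccn1>>Br[C:5]1=[N:4][O:1][C@@H:3]2CCC[C@:2]12c1ccncc1` depend on the level of theory?

Let us begin with the bonds. C5-C2 and O1-C3 are the ones that form: C5, the carbon that carries the bromine, joins C2, the alkene carbon that carries the pyridine ring, and the oxygen O1 joins C3, the alkene carbon that carries a hydrogen. C2-C3 drops to a single bond in the same step, and C5-N4, drawn triple on the left, stands double on the right. No bond is drawn as broken outright. As drawn, from left to right, this step is a 1,3-dipolar cycloaddition of a nitrile oxide to an alkene.

The saddle point and the minima on both sides were optimised at B3LYP-D3(BJ)/def2-SVP, and at the saddle point the reacting atoms form a ring of five atoms. Every other level here is a single point on those geometries. How far does the barrier differ from one level to the next, how high is it at each, and what reaction energy belongs to each level?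

Energies are given in electronic energy at B3LYP-D3(BJ)/def2-SVP in the gas phase and a barrier is counted from the separated molecules, unless something else is named. Take the change of basis set to begin with: in electronic energy in the gas phase, the change from B3LYP-D3(BJ)/def2-SVP to B3LYP-D3(BJ)/6-31G(d)//B3LYP-D3(BJ)/def2-SVP lowers the barrier, counted from the separated molecules, by 2.2 kcal/mol. Now the change of functional: in electronic energy in the gas phase, the change from B3LYP-D3(BJ)/def2-SVP to PBE0-D3(BJ)/def2-SVP//B3LYP-D3(BJ)/def2-SVP moves the barrier, counted from the separated molecules, by 1.0 kcal/mol: the two values count as about the same.

Now for the barriers themselves, in the same order of levels. The geometry's own level comes first, with a barrier of 3.2 kcal/mol at B3LYP-D3(BJ)/def2-SVP in the gas phase, in electronic energy, above the separated molecules. Next stands a barrier of 1.0 kcal/mol at B3LYP-D3(BJ)/6-31G(d)//B3LYP-D3(BJ)/def2-SVP in the gas phase, in electronic energy, above the separated molecules. The calculation also offers a second starting point, with a barrier of 9.0 kcal/mol at B3LYP-D3(BJ)/6-31G(d)//B3LYP-D3(BJ)/def2-SVP in the gas phase, in electronic energy, above the complex of the two partners. Keep basis-set superposition in mind: with a double-zeta basis, partners that sit close use each other's basis functions, so the complex and the saddle point both come out a few kcal/mol too low relative to the separated molecules.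

One level remains. There the saddle point stands at a barrier of 4.2 kcal/mol at PBE0-D3(BJ)/def2-SVP//B3LYP-D3(BJ)/def2-SVP in the gas phase, in electronic energy, above the separated molecules.

Last come the two ends of the step, the reactants on the left and the product on the right, again in the same order of levels. The geometry's own level has a -50.3 kcal/mol reaction energy at B3LYP-D3(BJ)/def2-SVP in the gas phase, in electronic energy, between the separate, relaxed molecules of the two sides. With the other basis set, the calculation arrives at a -55.4 kcal/mol reaction energy at B3LYP-D3(BJ)/6-31G(d)//B3LYP-D3(BJ)/def2-SVP in the gas phase, in electronic energy, between the separate, relaxed molecules of the two sides. The remaining level closes the series with a -56.2 kcal/mol reaction energy at PBE0-D3(BJ)/def2-SVP//B3LYP-D3(BJ)/def2-SVP in the gas phase, in electronic energy, between the separate, relaxed molecules of the two sides.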